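Here is today's step, and you start with what sits on and next to its reacting atoms: `CC[C@H:5]([C:4]#[CH:2])[O:6][CH:9]=[CH2:3]>>CC[CH:5]=[C:4]=[CH:2][CH2:3][CH:9]=[O:6]`. What do you see at C5? C5 carries one hydrogen and an ethyl group, and it joins two arms: the alkyne carbon C4 and the ether oxygen O6. C5 is also the one stereocentre drawn in the reactant `[CH:2]#[C:4][C@@H:5](CC)[O:6][CH:9]=[CH2:3]`. Take the alkyne arm: C4 is joined to C2 by a triple bond, and C2 is the terminal alkyne carbon, with one hydrogen on it. Now the ether arm: O6 is bonded to C9, which carries one hydrogen, and C9 is joined by a double bond to C3, a methylene end. Apart from hydrogens, then, the ethyl group on C5 is the one substituent on the chain of six atoms that runs from C2 to C3.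

The step drawn here, read from left to right, is a propargyl Claisen-type [3,3]-sigmatropic rearrangement to an allene.

Which bonds have to change? Look at the two ends of that chain: C3-C2 forms, and the two ends are joined. At the centre of the chain, O6-C5 breaks. C9-O6 rises to a double bond, and C9 becomes an aldehyde carbon. C5-C4 rises to a double bond. C3-C9 drops to a single bond. C4-C2 goes from a triple bond to a double bond.

And what do you get? The product is `CC[CH:5]=[C:4]=[CH:2][CH2:3][CH:9]=[O:6]`. Read it along the chain: C5 keeps its hydrogen and its ethyl group and now has a double bond to C4, and C4 has a second double bond, to C2. C2 carries one hydrogen and is bonded to the methylene carbon C3. C3 is bonded to C9, the aldehyde carbon, with O6 as its oxygen. The product as drawn bears no stereo mark. At the saddle point the reacting atoms C3, C2, C4, C5, O6 and C9 form a ring of six atoms.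

Energies are electronic, at B3LYP-D3(BJ)/def2-SVP in the gas phase, counted from the minimum at the reactant end of the path; how far a bond has come means the share made of its change in Wiberg bond order between the path's two ends.

24.8 kcal/mol is the barrier, -23.7 kcal/mol the reaction energy.

The saddle point has C3-C2 at 2.23 Å (bond order 0.32) and O6-C5 at 1.79 Å (bond order 0.52).

At the saddle point the two forming and breaking bonds have come 38% of their way on the mean; its class, 120 steps computed alike, has a median of 38%, with eight of ten from 32% to 41%: this step lies inside that span.

Up to a reaction energy of -24.9 kcal/mol, their median, these steps make up the more downhill half, with saddle points at a median of 37%; the other half at 40%: in this class the bonds have come less far at the saddle points of the more downhill steps; this step is of the less downhill half.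

Beside two other classes computed alike, from the most downhill on, each with its median reaction energy and the median of how far the bonds have come at its saddle points: a retro-Diels-Alder loss of dinitrogen from a 3,6-dihydropyridazine to a diene, 274 steps: -31.5 kcal/mol, 38%; this step's class, 120 steps: -24.9 kcal/mol, 38%; a retro-hetero-Diels-Alder loss of carbon dioxide from a 3,6-dihydro-2-pyranone to a diene, 409 steps: -0.4 kcal/mol, 53%.

A next step of this step's class has 6 points to allow for around the class's median: eight of ten or more of its steps keep within that; less far the more downhill that next step is.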